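`C/[N:6]=[C:1](\c1cccc([N+](=O)[O-])c1)[O:4][C:7](C)=O`

The bonds to be made and broken are N6-C7 and O4-C7, in the reaction as drawn: `C/[N:6]=[C:1](\c1cccc([N+](=O)[O-])c1)[O:4][C:7](C)=O>>C[N:6]([C:1](c1cccc([N+](=O)[O-])c1)=[O:4])[C:7](C)=O`. The step drawn here, read from left to right, is a Mumm rearrangement. Both bonds lie within one molecule, and no partner enters the step. In the reactant, C1 carries three substituents: a phenyl ring, a double bond to N6 and a single bond to O4. The phenyl ring has a nitro group at the meta position relative to C1. N6 bears one methyl group and is otherwise bonded only to C1. O4 links C1 to C7, the carbonyl carbon of an acetyl group, and C7 bears a methyl group and a carbonyl oxygen in addition to O4. N6 and O4 are both attached to C1, with that one carbon between them. The step transfers the acetyl group from O4 to N6: O4-C7 breaks and N6-C7 forms. In the same step, C1-O4 rises to a double bond and C1-N6 drops to a single bond. In the product, N6 bears three carbon substituents, namely its methyl group, C1 and C7, and O4 is now the carbonyl oxygen on C1. Harmonic frequencies, geometries and energies all come from B3LYP-D3(BJ)/def2-SVP, gas phase; both barriers are heights above the reactant at its lowest located minimum; throughout this class one molecule passes through the saddle point. The zero-point energy is the vibrational energy left at absolute zero; the saddle point's share less the starting point's is added to the electronic barrier. This step's correction, -0.6 kcal/mol, is the barrier with zero-point energy, 16.8 kcal/mol, less the electronic barrier, 17.4 kcal/mol. Over 155 counted steps of the class: a median correction of -0.8 kcal/mol, -1.1 kcal/mol to -0.6 kcal/mol for four in five; this step's correction lies at the upper end of that range. To estimate a further step of this class, take 0.8 kcal/mol off its electronic barrier and expect to be within 0.3 kcal/mol, as for at least four in five counted steps. Here: 16.6 kcal/mol with the median correction, 16.8 kcal/mol by the calculation: 0.2 kcal/mol apart, inside the margin.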